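`CCC(=O)/[C:8]([CH:7]=[CH2:4])=[CH:6]/[C:2](C)=[C:5]=O`

The reactant is an open carbon chain with a ketene at one terminus and a vinyl group at the other. The ketene carbon C5 carries the oxygen and is doubly bonded to C2, and C2 bears a methyl group. C2 is singly bonded to C6, which carries one hydrogen and is doubly bonded to C8. C8 bears two groups: a propanoyl group, whose carbonyl stands outside the changing bonds, and the vinyl group, in which C7 is the inner carbon and C4 the methylene end. The two termini of the chain are therefore C5 and C4. The reaction as drawn is `CCC(=O)/[C:8]([CH:7]=[CH2:4])=[CH:6]/[C:2](C)=[C:5]=O>>CCC(=O)[C:8]1=[CH:7][CH2:4][C:5](=O)[C:2](C)=[CH:6]1`. The step drawn here, read from left to right, is a six-electron ring closure of a dienylketene to a cyclohexa-2,4-dienone.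

In the drawn product, C5 is a ring ketone carbon and C4 is a methylene group between C5 and C7. The new bond is C5-C4. The drawn structures also show a shift of the double bonds: C2-C6 rises to a double bond, C8-C7 rises to a double bond, C5-C2 drops to a single bond, C6-C8 drops to a single bond, and C7-C4 drops to a single bond. The methyl group stays on C2 and the propanoyl group stays on C8. The product carries a six-membered ring.

The drawing leaves open how high the barrier stands and where on the path the transition state lies. The calculation supplies both. Throughout, energies are given in electronic energy at B3LYP-D3(BJ)/def2-SVP in the gas phase, unless something else is named, and a barrier is counted from the minimum at the reactant end of the path, and by bond order is meant the Wiberg bond order in the IAO basis.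

The atoms to look at along the path are C5 and C4, the two ends of the new bond. 26% into the stretch of the path in which the bonds change, the electronic energy at B3LYP-D3(BJ)/def2-SVP in the gas phase stands at 4.9 kcal/mol above the minimum at the reactant end of the path; C5-C4 is 2.37 Å long (bond order 0.16). Where does the transition state lie? 37% of the stretch of the path in which the bonds change lies before the transition state. How high is the barrier? The calculation gives a barrier of 5.5 kcal/mol above the minimum at the reactant end of the path, in electronic energy at B3LYP-D3(BJ)/def2-SVP in the gas phase. Beside it stands a barrier of 8.8 kcal/mol above the minimum at the reactant end of the path, in electronic energy at ωB97M-V/def2-TZVP//B3LYP-D3(BJ)/def2-SVP in the gas phase. How far has the new bond come at the transition state? Early or late is judged here by the bond order: the forming bond has come 24% of its way at the transition state (early under 40%, late over 60%), which makes it early; the place on the way, in per cent of the stretch, is a second measure. Where on the path does C5-C4 reach the middle of its change? C5-C4 is half changed at 55% of the stretch of the path in which the bonds change. The path has a single stage.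

Again C5 and C4 are the atoms to look at. 76% into the stretch of the path in which the bonds change, the electronic energy at B3LYP-D3(BJ)/def2-SVP in the gas phase stands at 10.6 kcal/mol below the minimum at the reactant end of the path; C5-C4 is 1.83 Å long (bond order 0.77). The point at 76% of that stretch is not the path's end: its energy stands 21.8 kcal/mol above the minimum at the product end of the path. The step has a reaction energy between the minima at the two ends of the path, in electronic energy at B3LYP-D3(BJ)/def2-SVP in the gas phase that comes to -32.4 kcal/mol.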